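Which bonds have to be made and which broken, label by label? Read them off the reaction as drawn: `COC[C:6]1([C:5](=O)[N:3]=[N+:1]=[N-:7])CC1>>COC[C:6]1([N:3]=[C:5]=O)CC1.[N:1]#[N:7]`. As drawn, from left to right, this step is a Curtius rearrangement.

You need one bond made, C6-N3, and two broken, C6-C5 and N3-N1. What else changes? C5-N3 rises to a double bond, and N1-N7, drawn double on the left, is a triple bond on the right.

What is the reactant? It is an acyl azide on a cyclopropane ring. Start at C6. It is one of the three carbons of that ring, and its two ring neighbours are methylene carbons. It also bears the carbonyl carbon C5 and a methoxymethyl group, which is a methylene joined to an ether oxygen that carries a methyl group. So C6 has four carbon neighbours and no hydrogen. What does C5 carry? It has a doubly bonded oxygen, with C6 on one side and N3 on the other. Now the azide chain: N3 is bonded to C5 and to N1, N1 carries the formal positive charge, and the end atom N7 carries the formal negative charge. Are C6 and N3 bonded in the reactant? They are not. Each is bonded to C5, so the new bond joins two neighbours of C5. Does a bond to hydrogen change anywhere? None does.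

What comes out? There are two molecules, and neither carries a formal charge. One is the isocyanate, in which the ring carbon C6 now bears N3, and C5 stands between N3 and its oxygen with a double bond to each. The other is dinitrogen, made of N1 and N7 alone.

Barriers from the reactant at its lowest located minimum, in electronic energy, in the gas phase, on geometries optimised at B3LYP-D3(BJ)/def2-SVP. The barrier of this step: 36.8 kcal/mol at M06-2X/def2-TZVP; 32.3 kcal/mol at ωB97M-V/def2-TZVP; the move, -4.5 kcal/mol. The 203 steps of its class computed alike show -3.8 kcal/mol in the median for that change, eight of ten between -4.3 kcal/mol and -3.4 kcal/mol: this step lies under the lower end of that span. The barrier at M06-2X/def2-TZVP with the class's median added came within 0.5 kcal/mol of the barrier at ωB97M-V/def2-TZVP in eight of ten or more of these steps: allow for as much on a next step of the class. Tried on this step: 33.0 kcal/mol expected, 32.3 kcal/mol found at ωB97M-V/def2-TZVP: off by 0.7 kcal/mol, outside the allowance.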